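Start at the reactant end of the path, where no bond has started to change and everything is still one open chain: the step as drawn is `FC(F)[C:5]([S:7][CH2:8][CH:9]=[CH2:1])=[CH2:3]>>FC(F)[C:5](=[S:7])[CH2:3][CH2:1][CH:9]=[CH2:8]`. The step drawn here, read from left to right, is a Claisen-type [3,3]-sigmatropic rearrangement of an allyl vinyl or allyl aryl ether, sulfide or amine.

Take the reactant, `[CH2:1]=[CH:9][CH2:8][S:7][C:5](=[CH2:3])C(F)F`, and walk along it. Sulfur S7 links two carbon arms. On one side stands C5, double-bonded to the terminal methylene C3, so that arm is the vinyl part. On the other side is the allyl part: the methylene C8 on S7, then the methine C9, then the terminal methylene C1, with the double bond between C9 and C1. Reading from C3 to C1, the chain of reacting atoms runs C3, C5, S7, C8, C9, C1, and its two ends are the two terminal methylenes.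

What the step bears at those atoms: C5 carries a difluoromethyl group, whose carbon has two fluorines and one hydrogen. That is the one group on the reacting atoms beyond hydrogen. C3, C8 and C1 are plain methylenes, C9 has a single hydrogen, and S7 has just its two carbon neighbours.

Now the bonds. C3-C1 forms, joining the two chain ends. S7-C8 breaks, and the allyl part comes away from sulfur at that carbon. The double bonds move as well: C5-S7 rises to a double bond and C3-C5 drops to a single bond on one side, while C8-C9 rises to a double bond and C9-C1 drops to a single bond on the other.

That gives the product, `[CH2:8]=[CH:9][CH2:1][CH2:3][C:5](=[S:7])C(F)F`, a thioketone. C5 now has S7 double-bonded to it as a terminal sulfur, keeps its difluoromethyl group, and carries a four-carbon chain running C3, C1, C9, C8, with the double bond between C9 and C8 at the chain's end. The difluoromethyl group therefore stands right next to the new carbon-sulfur double bond.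

Between the two ends lies the saddle point, where the reacting atoms form a ring of six atoms, chair in shape.

How far a bond has come means the share that it has made of its change in Wiberg bond order between the path's two ends; energies are electronic, at B3LYP-D3(BJ)/def2-SVP, in the gas phase, counted from the minimum at the reactant end of the path. The step has a barrier of 16.9 kcal/mol and a reaction energy of -3.6 kcal/mol. The saddle point has C3-C1 at 2.12 Å (bond order 0.43) and S7-C8 at 2.34 Å (bond order 0.46). The 2,211 steps of its class, computed alike, have a median of 44% for how far the two forming and breaking bonds have come at the saddle point, and eight of ten lie between 37% and 54%; here it is 48% on the mean: this step lies inside that span. Of these steps the half with a reaction energy of -16.3 kcal/mol or under has its saddle points at a median of 41%, the other half at 46%: in this class the bonds have come less far at the saddle points of the more downhill steps; this step is of the less downhill half. Beside two other classes computed alike, from the most downhill on, each with its median reaction energy and the median of how far the bonds have come at its saddle points: a 1,3-dipolar cycloaddition of a nitrile oxide to an alkyne, 158 steps: -76.0 kcal/mol, 18%; this step's class, 2,211 steps: -16.3 kcal/mol, 44%; a loss of dinitrogen from a 2,5-disubstituted tetrazole to a nitrile imine, 328 steps: +20.2 kcal/mol, 68%. Eight of ten or more of the steps of this step's class keep within 10 points of its median; allow for as much on a next step of the class; less far the more downhill that next step is.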